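`C[N:5](C)[CH:6](C)[N:8]=[C:7](N)N`

Notes for later, on one step. Read the reactant before anything else. C6 is a carbon with four different neighbours: a hydrogen, a methyl group, the dimethylamino nitrogen N5 and the nitrogen N8. N8 is joined to C7 by a double bond, and C7 also carries two amino groups. So the dimethylamino group stands on one carbon next to N8, and the two amino groups stand on the other.

The step as drawn is `C[N:5](C)[CH:6](C)[N:8]=[C:7](N)N>>C[N:5](C)[C:7](N)(N)/[N:8]=[CH:6]/C`.

Comparing the two sides: the dimethylamino group has left C6 and sits on C7 in the product. N5-C7 forms and C6-N5 breaks. C7-N8 drops to a single bond and C6-N8 rises to a double bond. N8 stays bonded to both carbons, so the chain of C6, N8 and C7 stays intact. The two amino groups stay on C7, the methyl group and the hydrogen stay on C6, and the two methyl groups stay on N5. Neither side carries a formal charge as drawn. In the product C7 bears four nitrogens. At the transition state the reacting atoms form a ring of four atoms: N5, C6, N8 and C7.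

So what is open? How high does the path climb? Where on it does the transition state lie? Do N5-C7 and C6-N5 change together or one after the other? And is there an intermediate on the way, or one saddle point between the two ends?

For everything that comes now: barriers are counted from the minimum at the reactant end of the path; unless something else is named they are given in electronic energy, in the gas phase, at B3LYP-D3(BJ)/def2-SVP. The bond orders are of Wiberg's kind, in the IAO basis.

Take the two bonds that pass N5 from one carbon to the other, N5-C7 and C6-N5, at a point near the start of the stretch. At 3% of the stretch of the path in which the bonds change the electronic energy at B3LYP-D3(BJ)/def2-SVP in the gas phase is 38.4 kcal/mol above the minimum at the reactant end of the path, with N5-C7 at 2.24 Å (bond order 0.07), C6-N5 at 1.51 Å (0.93).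

Next comes the position of the saddle point. The transition state lies at 53% of the stretch of the path in which the bonds change, and judged by how far the bond changes have come, the transition state is central. What does it cost to get there? The top of the path carries a barrier in electronic energy above the minimum at the reactant end of the path at B3LYP-D3(BJ)/def2-SVP in the gas phase that comes to 58.7 kcal/mol. Beside it stands a barrier in electronic energy above the minimum at the reactant end of the path at ωB97M-V/def2-TZVP//B3LYP-D3(BJ)/def2-SVP in the gas phase that comes to 58.3 kcal/mol.

Back to the sequence of N5-C7 and C6-N5, each taken on its own course along the stretch. N5-C7 reaches half of its change at 39% of the stretch of the path in which the bonds change, and C6-N5 reaches half of its change at 56% of that stretch. As for what lies between the two ends, the path has a single stage.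

Now the same two bonds again, beyond the saddle point. At 75% of the stretch of the path in which the bonds change the electronic energy at B3LYP-D3(BJ)/def2-SVP in the gas phase is 53.6 kcal/mol above the minimum at the reactant end of the path, with N5-C7 at 1.64 Å (bond order 0.79), C6-N5 at 2.10 Å (0.23). The point at 75% of that stretch is not the path's end: its energy stands 38.0 kcal/mol above the minimum at the product end of the path. Across the step, the calculation finds a reaction energy of 15.6 kcal/mol in electronic energy between the minima at the two ends of the path at B3LYP-D3(BJ)/def2-SVP in the gas phase.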